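Let us start with what the drawing alone tells us. The reactant is `C1[c:3]2[n:1][cH:9][cH:8][n:7]2[CH2:5]1`. We have a five-membered ring holding two nitrogens, N1 and N7, with C3 between them and the two methine carbons C9 and C8 on the other side. Fused onto it is a four-membered ring. C5 is a methylene carbon attached to N7, and a second methylene carbon links C5 round to C3. The product is `C1[C:3]2([N:1]=[CH:9][CH:8]=[N:7]2)[CH2:5]1`. There C5 sits on C3, so the small ring now has three members and shares only the atom C3 with the five-membered ring.

Now the bonds. C5-C3 forms and C5-N7 breaks. C3, N7 and C5 are the three atoms of the ring in which the shift takes place. In the drawing of the product, C3 carries four single bonds, and the double bonds stand between N1 and C9 and between C8 and N7.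

What would one expect from the structures alone? A forecaster reasoned that the reactant would give up the stabilisation of its five-membered ring in this step. The forecaster concluded that the step should cost energy overall and that the transition state should therefore lie late. It reasoned that the bond from C5 to nitrogen must weaken to free the migrating carbon, so that this bond would change before the new one. The forecaster thought that the two motions would still blend into a single continuous event. The forecaster argued that nitrogen would be a poor partner to leave in an alkyl shift and that C3 would resist becoming tetrahedral, so it expected a high barrier.

Before we walk the path we fix our conventions: the level is B3LYP-D3(BJ)/def2-SVP in the gas phase and the energies are given in electronic energy, unless something else is named; a barrier is counted from the minimum at the reactant end of the path. We also need to agree on terms, and the bond orders are of Wiberg's kind, in the IAO basis and the charges are IAO charges.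

We begin near the reactant end and look at where C5 stands between its two partners: at 25% of the stretch of the path in which the bonds change the electronic energy at B3LYP-D3(BJ)/def2-SVP in the gas phase is 18.4 kcal/mol above the minimum at the reactant end of the path, with C5-C3 at 1.94 Å (bond order 0.12), C5-N7 at 1.72 Å (0.78).

Where does the top of the hill come? In the calculation, the transition state comes at 50% of the stretch of the path in which the bonds change. On that question of position, the blind forecast that the transition state would be late does not hold: judged by how far the bond changes have come, the transition state is central.

How high is that top? The calculation gives a barrier of 28.5 kcal/mol in electronic energy above the minimum at the reactant end of the path at B3LYP-D3(BJ)/def2-SVP in the gas phase. A single-point check on the same geometries gives a barrier of 27.8 kcal/mol in electronic energy above the minimum at the reactant end of the path at ωB97M-V/def2-TZVP//B3LYP-D3(BJ)/def2-SVP in the gas phase. On the height, the blind forecast of 43.0 kcal/mol for the barrier in electronic energy above the minimum at the reactant end of the path at B3LYP-D3(BJ)/def2-SVP in the gas phase came out 14.5 kcal/mol too high.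

Next we ask how the two bonds at C5 share the work. For the new bond, C5-C3 reaches half of its change at 56% of the stretch of the path in which the bonds change. For the old bond, C5-N7 reaches half of its change at 45% of that stretch. On the sequence, the blind forecast that C5-N7 would change before C5-C3 along the path has the numbers leaning in its favour: they put C5-N7 ahead, though not by enough on every measure for a firm call. On the shape of the path, the forecast that the path would run in one stage holds: along the path the bonds change in one stage.

What remains is the product end, where we look once again at C5 and its two partners: at 99% of the stretch of the path in which the bonds change the electronic energy at B3LYP-D3(BJ)/def2-SVP in the gas phase is 6.7 kcal/mol above the minimum at the reactant end of the path, with C5-C3 at 1.58 Å (bond order 0.80), C5-N7 at 2.35 Å (0.04).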